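The forecaster could see the two drawn structures, the bonds that change and the method to be used; it could see no energy, no distance and no bond order. The open starting material is `C/[C:4](CC(O)O)=[NH+:6]\[O-:1]`. Here C4 carries a methyl group and a chain that ends in a carbon with two hydroxyl groups, C4 is doubly bonded to the positively charged N6, and N6 carries a hydrogen and the negatively charged O1. The product is `C[C:4]1(CC(O)O)[O:1][NH:6]1`, in which C4, N6 and O1 make up a ring of three atoms. To get there, the new bond C4-O1 forms and C4-N6 drops to a single bond. No bond of the drawn structure is cut.

From the structures alone, the forecaster reasoned that the cost would come from geometry. It thought that O1 and C4 start apart across the open angle at nitrogen, and that this angle would have to be bent hard. The forecaster argued that the flat charge-separated unit would have to twist out of conjugation, so that its stabilisation would be given up before the ring could pay anything back. The forecaster judged that the small ring with two heteroatoms would offer no delocalisation in return, and it concluded that the closure should cost energy overall. The methyl group and the chain were expected to give no electronic help, and the hydroxyl groups were thought to be too remote from O1 to assist. On the barrier, the forecaster concluded that it should be large. For the saddle point, the forecaster inferred that a closure costing energy should pass through a product-like geometry, with O1 expected to have come in close to C4 though not yet to ring distance.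

Now to the calculation, starting with the geometry. The path runs in one stage, and the saddle point, where the reacting atoms form a ring of three atoms, has a single imaginary frequency of 708i cm-1. The optimised saddle point has C4-O1 measuring 2.03 Å at the transition state, against C4-O1 measuring 1.40 Å at the product end of the path. On this distance, the blind forecast of 1.80 Å for C4-O1 at the transition state was 0.23 Å too short.

For the energies a convention is needed: energies are given in electronic energy at ωB97M-V/def2-TZVP//B3LYP-D3(BJ)/def2-SVP in the gas phase, unless something else is named, and a barrier is counted from the minimum at the reactant end of the path. The climb to the saddle point comes out as a barrier of 47.8 kcal/mol in electronic energy above the minimum at the reactant end of the path at ωB97M-V/def2-TZVP//B3LYP-D3(BJ)/def2-SVP in the gas phase. The blind forecast of 40.0 kcal/mol for the barrier in electronic energy above the minimum at the reactant end of the path at ωB97M-V/def2-TZVP//B3LYP-D3(BJ)/def2-SVP in the gas phase was 7.8 kcal/mol too low.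

What remains is how far the bonding has moved at the top; the bond orders are of Wiberg's kind, in the IAO basis and the charges are IAO charges, at B3LYP-D3(BJ)/def2-SVP. The analysis at the saddle point shows C4-O1 with a bond order of 0.40 at the transition state, C4-N6 with a bond order of 1.34 and N6-O1 with a bond order of 1.02. Set against the finished ring, C4-O1 has covered 8% of the way to its product bond order. As for where the top sits along the path, the blind forecast that the transition state would be late does not hold: the saddle point is early.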